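`Br[C:7]([CH:1]=[CH2:6])=[CH2:9].COc1ccccc1[CH:5]=[O:2]`

The ring of six reacting atoms at the transition state runs C6, C1, C7, C9, O2, C5, and its shape is endo. The step that builds it is drawn as `Br[C:7]([CH:1]=[CH2:6])=[CH2:9].COc1ccccc1[CH:5]=[O:2]>>COc1ccccc1[C@H:5]1[CH2:6][CH:1]=[C:7](Br)[CH2:9][O:2]1`. The step drawn here, read from left to right, is a hetero-Diels-Alder reaction of a diene with a heterodienophile.

C1 and C7 are the inner carbons of the diene, with the bromine on C7, and C6 and C9 are its methylene ends. C5 and O2 are the carbon and oxygen of the aldehyde group, and C5 carries the aromatic ring with its methoxy group. Two bonds form, C6-C5 and C9-O2. C1-C7 rises to a double bond, while C6-C1, C7-C9 and C5-O2 each drop to a single bond. How high is the barrier to this change, and what does that number become when the kind of energy, the level or the medium is varied?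

The level is ωB97M-V/def2-TZVP//B3LYP-D3(BJ)/def2-SVP in the gas phase, the energies are given in electronic energy and a barrier is counted from the separated molecules, unless something else is named. For this saddle point the calculation finds a 25.2 kcal/mol barrier at ωB97M-V/def2-TZVP//B3LYP-D3(BJ)/def2-SVP in the gas phase, in electronic energy, above the separated molecules.

Zero-point energy is the first term to enter, and with it the saddle point stands at a 26.9 kcal/mol barrier at ωB97M-V/def2-TZVP//B3LYP-D3(BJ)/def2-SVP in the gas phase, in electronic energy with zero-point energy, above the separated molecules. Enthalpy comes next, with a 26.2 kcal/mol barrier at ωB97M-V/def2-TZVP//B3LYP-D3(BJ)/def2-SVP in the gas phase, in enthalpy, above the separated molecules. The free energy of activation is the difference in Gibbs free energy between the saddle point and the starting molecules, at a given temperature and standard state. The harmonic treatment gives a 40.5 kcal/mol barrier at ωB97M-V/def2-TZVP//B3LYP-D3(BJ)/def2-SVP in the gas phase, in free energy (harmonic, 1 atm), above the separated molecules. A different treatment of the low modes gives a 41.6 kcal/mol barrier at ωB97M-V/def2-TZVP//B3LYP-D3(BJ)/def2-SVP in the gas phase, in free energy (low modes after Grimme, 1 atm), above the separated molecules. A change of standard state turns the harmonic figure into a 38.6 kcal/mol barrier at ωB97M-V/def2-TZVP//B3LYP-D3(BJ)/def2-SVP in the gas phase, in free energy (harmonic, 1 M), above the separated molecules. The low-mode figure becomes a 39.7 kcal/mol barrier at ωB97M-V/def2-TZVP//B3LYP-D3(BJ)/def2-SVP in the gas phase, in free energy (low modes after Grimme, 1 M), above the separated molecules.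

The geometries now stay as they are, and only the level of the energy changes. The barrier in electronic energy above the separated molecules in the gas phase, always with the saddle point and the minima on both sides as optimised at B3LYP-D3(BJ)/def2-SVP, comes to 19.9 kcal/mol at B3LYP-D3(BJ)/def2-SVP, 19.2 kcal/mol at B3LYP-D3(BJ)/6-31G(d), 23.9 kcal/mol at B3LYP-D3(BJ)/def2-TZVP, 21.6 kcal/mol at M06-2X/6-31G(d) and 25.2 kcal/mol at ωB97M-V/def2-TZVP. With the functional kept and the basis set changed, set against B3LYP-D3(BJ)/def2-SVP, B3LYP-D3(BJ)/6-31G(d)//B3LYP-D3(BJ)/def2-SVP moves the barrier, counted from the separated molecules, by 0.7 kcal/mol: the two values count as about the same; both barriers are in electronic energy in the gas phase. With another basis set of that functional, set against B3LYP-D3(BJ)/def2-SVP, B3LYP-D3(BJ)/def2-TZVP//B3LYP-D3(BJ)/def2-SVP raises the barrier, counted from the separated molecules, by 4.0 kcal/mol; both barriers are in electronic energy in the gas phase. With functional and basis set both changed, set against B3LYP-D3(BJ)/def2-SVP, M06-2X/6-31G(d)//B3LYP-D3(BJ)/def2-SVP raises the barrier, counted from the separated molecules, by 1.7 kcal/mol; both barriers are in electronic energy in the gas phase.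

The medium comes last, in four continuum treatments. In the first, the barrier, counted from the separated molecules, rises by 1.7 kcal/mol on the way from the gas phase into a conductor-like polarizable continuum model of acetonitrile, at B3LYP-D3(BJ)/def2-SVP, in electronic energy. In the second, the barrier, counted from the separated molecules, moves by 0.9 kcal/mol on the way from the gas phase into the SMD (solvation model based on density) continuum model of acetonitrile, at B3LYP-D3(BJ)/def2-SVP, in electronic energy: the two values count as about the same. In the third, the barrier, counted from the separated molecules, moves by 0.9 kcal/mol on the way from the gas phase into a conductor-like polarizable continuum model of toluene, at B3LYP-D3(BJ)/def2-SVP, in electronic energy: the two values count as about the same. In the fourth, the barrier, counted from the separated molecules, moves by 0.9 kcal/mol on the way from the gas phase into the SMD (solvation model based on density) continuum model of toluene, at B3LYP-D3(BJ)/def2-SVP, in electronic energy: the two values count as about the same.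

The path leads to the six-membered ring of `COc1ccccc1[C@H]1CC=C(Br)CO1`. The path has a reaction energy of -15.1 kcal/mol at B3LYP-D3(BJ)/def2-SVP in the gas phase, in electronic energy, between the minima at the two ends of the path. The step has a reaction energy of -18.0 kcal/mol at ωB97M-V/def2-TZVP//B3LYP-D3(BJ)/def2-SVP in the gas phase, in electronic energy, between the minima at the two ends of the path.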